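`Cc1ccc(O[CH2:6][C@H:3]2[O:1][CH2:4][CH2:5][N:2]([C:7]([C@H]3C[C@@H]3c3ccccc3)=[O:9])[CH2:8]2)cn1`

The atoms C3-C8-N2-C5-C4-O1 form the ring that moves in this acylated morpholine: `Cc1ccc(O[CH2:6][C@H:3]2[O:1][CH2:4][CH2:5][N:2]([C:7]([C@H]3C[C@@H]3c3ccccc3)=[O:9])[CH2:8]2)cn1`

What happens here is a morpholine ring leaving its chair. N2 carries the carbonyl carbon C7, which also bears O9 and a phenyl-substituted cyclopropane ring, while C3 carries C6, the methylene of an arm that ends in a methylpyridyl ether. In the chair, C6 on C3 is axial. Coordinates and energies were computed with OrbMol v2, which is a neural network potential.

The forecaster read N2 as acylated, nearly flat and conjugated with the carbonyl at C7, and judged that this flattened the ring at that corner and softened the torsions around N2. On that reasoning, passage over the barrier was taken to cost somewhat less than in cyclohexane, with the short carbon-oxygen bonds at O1 and the absence of axial hydrogens there easing distortion further. The forecaster placed the main cost in torsional eclipsing along C3-O1 and C4-C5 as one end of the chair flipped. The axial arm at C3 was thought to carry only a modest penalty, partly released as it moved to a pseudo-equatorial position in the twist-boat, which left the starting chair already slightly raised. The amide rotation was assumed to stay locked and the phenylcyclopropyl group to remain a distant spectator, perhaps adding small contacts that favoured the folded start. The forecaster therefore expected a twist-boat some way above the start, with a reverse barrier of comparable size.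

The computed path can now be set beside that forecast. A chair stands at the start and a boat-like form at the end. The scale is gas-phase electronic energy, from the starting minimum. The calculation places a 7.2 kcal/mol barrier on this path. One starting conformer lies behind the barrier. The guess for the barrier, 9.5 kcal/mol, ended up 2.3 kcal/mol too high. Counted from the start, the final form is 1.9 kcal/mol higher. The guess of 4.5 kcal/mol for the end minus the start ended up 2.6 kcal/mol too high. The same computation yields a barrier of 5.3 kcal/mol for the way back.

The geometry along the path completes the account, beginning with the ring as a whole. The ring's puckering amplitude is 0.55 Å in the chair, 0.56 Å at the saddle point and 0.74 Å in the boat-like form. The atoms bonded to N2 are C5, C8 and C7, and these define the next measure. The total of the bond angles around N2 is about 360° in the chair, 357° in the transition state and about 360° in the boat-like form. At the saddle point the departure from flat about N2-C7 comes to about 15°. The potential imitates ωB97M-V with def2-TZVPD. Whether this chair is the lower of the two was not computed. This is the first leg of a ring inversion; the way on to the other chair was not computed.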